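The structures of `[O-][N+:9]([O-])=[C:8]1CCCC1.FC(F)[CH:5]=[O:6]>>O=[N+:9]([O-])[C:8]1([C@H:5](C(F)F)[O-:6])CCCC1` already show which groups sit on the reacting atoms. Partner A is `[O-][N+:9]([O-])=[C:8]1CCCC1`, which bears C8 and N9, and partner B is `[O:6]=[CH:5]C(F)F`, which bears C5 and O6. In partner A, C8 is joined by a double bond to N9, and N9 carries two oxygens, each drawn with a negative charge, beside its own positive charge. C8 bears no hydrogen; its other two bonds run to neighbouring ring carbons. That ring holds five carbons. In partner B, C5 bears a hydrogen and a doubly bound O6, and its remaining bond runs to a carbon that carries two fluorines. As drawn, from left to right, this step is an addition of a nitronate to an aldehyde, the carbon-carbon step of the Henry reaction.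

One bond forms as drawn, C8-C5. On the right-hand side, C8-N9 has dropped to a single bond, one of the bonds from N9 to oxygen has risen to a double bond, C5-O6 has dropped to a single bond, and O6 carries a negative charge. C8 now bears N9, C5 and its two ring neighbours.

Several questions stay open at this stage, and the first concerns the saddle point. The bond orders are of Wiberg's kind, in the IAO basis and the charges are IAO charges, at B3LYP-D3(BJ)/ma-def2-SVP (with p functions on hydrogen). How long is the new bond there, and how far has it come? The calculation places C8-C5 at 2.07 Å at the transition state, and C8-C5 at 1.62 Å at the product end of the path. C8-C5 has covered 46% of the way to its product bond order at the transition state, with a bond order of 0.42 for C8-C5. What remains of the two bonds drawn double in the reactants? The same structure has a bond order of 1.15 for C8-N9 at the transition state and a bond order of 1.51 for C5-O6. Where on the path does this point lie? The saddle point is central.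

Which partner gives electrons? Partner A has given up 0.47 e of charge at the transition state, and partner B has taken up 0.47 e of charge at the transition state. Of the two possible pairings of frontier orbitals, the gap from the HOMO of partner A to the LUMO of partner B at B3LYP-D3(BJ)/ma-def2-SVP (with p functions on hydrogen), 2.8 eV, is smaller than the gap from the HOMO of partner B to the LUMO of partner A at B3LYP-D3(BJ)/ma-def2-SVP (with p functions on hydrogen), 8.5 eV. Where does this show on the two carbons? The calculation has -0.01 e on C8 at the reactant end of the path and -0.01 e on C8 at the transition state. For the aldehyde carbon it has 0.24 e on C5 at the reactant end of the path and 0.17 e on C5 at the transition state.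

Energies enter next, and unless the sentence names something else, read every energy as electronic energy at ωB97M-V/def2-TZVP on geometries from B3LYP-D3(BJ)/ma-def2-SVP (with p functions on hydrogen) in a conductor-like polarizable continuum model of dimethyl sulfoxide and every barrier as measured from the separated molecules; the geometries were optimised in that medium too. What does it take to bend each partner into shape? Here the electronic distortion energy of partner B at B3LYP-D3(BJ)/ma-def2-SVP (with p functions on hydrogen) in a conductor-like polarizable continuum model of dimethyl sulfoxide, 12.3 kcal/mol, is larger than that of partner A, 9.5 kcal/mol. Set against that cost is an electronic interaction energy of -28.3 kcal/mol between the two distorted partners at the transition state at B3LYP-D3(BJ)/ma-def2-SVP (with p functions on hydrogen) in a conductor-like polarizable continuum model of dimethyl sulfoxide.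

How high is the step? The calculation gives a barrier of 3.7 kcal/mol in electronic energy above the complex of the two partners at ωB97M-V/def2-TZVP//B3LYP-D3(BJ)/ma-def2-SVP (with p functions on hydrogen) in a conductor-like polarizable continuum model of dimethyl sulfoxide. Beside it stands a barrier of -4.8 kcal/mol in electronic energy above the separated molecules at ωB97M-V/def2-TZVP//B3LYP-D3(BJ)/ma-def2-SVP (with p functions on hydrogen) in a conductor-like polarizable continuum model of dimethyl sulfoxide. The separated molecules first bind to a complex that lies 8.5 kcal/mol below them; the saddle point lies above that complex and below the separated molecules: hence the minus sign. Where does the step end? The path closes with a -17.0 kcal/mol reaction energy in electronic energy between the separate, relaxed molecules of the two sides at ωB97M-V/def2-TZVP//B3LYP-D3(BJ)/ma-def2-SVP (with p functions on hydrogen) in a conductor-like polarizable continuum model of dimethyl sulfoxide.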